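Look first at the molecule as drawn, `c1cc(-c2c[c:7]([O:13][CH2:3][CH:10]=[CH2:5])[cH:12][cH:11][cH:4]2)co1`. What sits on the ring? C7 carries the ether oxygen O13, and O13 carries the allyl chain of C3, C10 and C5, with the double bond between C10 and C5. C7 has two ring neighbours that bear hydrogen. One of them is C12, and its own neighbour C11 bears hydrogen as well. The other shows up in a second labelling of the same molecule, `c1c[c:7]([O:13][CH2:3][CH:10]=[CH2:5])[cH:8][c:2](-c2ccoc2)c1`: there it is C8, and the next ring atom, C2, carries the furanyl group.

What can such a chain do? Its end carbon C5 can bond to either ring carbon next to C7. On all four paths O13-C3 breaks. On paths 1 and 2, C12-C5 forms; on paths 3 and 4, C8-C5 forms. The ring then holds a ketone at C7, as in `[CH2:3]=[CH:10][CH2:5][C@@H:12]1[CH:11]=[CH:4]C(c2ccoc2)=C[C:7]1=[O:13]` and `[CH2:3]=[CH:10][CH2:5][C@@H:8]1[C:7](=[O:13])C=CC=[C:2]1c1ccoc1`. C7-O13 rises to a double bond. C3-C10 rises to a double bond too, and C10-C5 drops to a single bond.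

So you have two pairs, each making the same bonds. What tells the members of a pair apart? The shape of the transition state, where six atoms form a ring: a chair on paths 1 and 3, a boat on paths 2 and 4. The products drawn for paths 2 and 4, `[CH2:3]=[CH:10][CH2:5][C@H:12]1[CH:11]=[CH:4]C(c2ccoc2)=C[C:7]1=[O:13]` and `[CH2:3]=[CH:10][CH2:5][C@H:8]1[C:7](=[O:13])C=C[CH:4]=[C:2]1c1ccoc1`, are mirror images of their partners, but the hand drawn at C12 and at C8 is arbitrary: the ether is achiral, so each path gives both enantiomers.

What would you expect from these structures alone? The forecaster reasoned that a chair should keep the two fragments staggered and that a boat should leave them eclipsed. The forecaster expected that both chairs would lie below both boats. Within each shape the forecaster reasoned that attack at C12 should be easier than attack at C8. It thought that an allyl group arriving at C8 would stand beside the furanyl group on C2, and that the furanyl group would be twisted in the product. The forecaster expected that path 1 would have the lowest barrier, then path 3, then path 2, with path 4 at the top.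

Here the level is ωB97M-V/def2-TZVP//B3LYP-D3(BJ)/def2-SVP in the gas phase, energies are told in electronic energy and a barrier is measured from the reactant at its lowest located minimum, save where something else is named. Turning to the four barriers, the blind forecast that the barriers would rise in the order path 1, path 3, path 2 and path 4 does not hold: in rising order of the barrier in electronic energy above the reactant at its lowest located minimum at ωB97M-V/def2-TZVP//B3LYP-D3(BJ)/def2-SVP in the gas phase: path 3, 38.6 kcal/mol; path 1, 39.9 kcal/mol; path 4, 43.5 kcal/mol; path 2, 45.1 kcal/mol.

Now follow the paths to their saddle points. Bond orders are Wiberg bond orders in the IAO basis and charges are IAO charges, at B3LYP-D3(BJ)/def2-SVP. The transition state is central in all four paths. How far have the two drawn bonds come? On average the two forming and breaking bonds stand at 54% of their change in bond order at the transition state of path 1, and on average the two forming and breaking bonds stand at 53% of their change in bond order at the transition state of path 4. On average the two forming and breaking bonds stand at 53% of their change in bond order at the transition state of path 3, and on average the two forming and breaking bonds stand at 55% of their change in bond order at the transition state of path 2.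

Now set the two chairs side by side. Path 3 is favoured over path 1, of the paths computed. The barrier in electronic energy above the reactant at its lowest located minimum at ωB97M-V/def2-TZVP//B3LYP-D3(BJ)/def2-SVP in the gas phase of path 3 lies 1.3 kcal/mol below that of path 1. What of the two boats, measured against path 3? The barrier in electronic energy above the reactant at its lowest located minimum at ωB97M-V/def2-TZVP//B3LYP-D3(BJ)/def2-SVP in the gas phase of path 3 lies 4.9 kcal/mol below that of path 4. The barrier in electronic energy above the reactant at its lowest located minimum at ωB97M-V/def2-TZVP//B3LYP-D3(BJ)/def2-SVP in the gas phase of path 3 lies 6.5 kcal/mol below that of path 2. The series spans a range of 6.5 kcal/mol between the lowest and the highest value of the barrier in electronic energy above the reactant at its lowest located minimum at ωB97M-V/def2-TZVP//B3LYP-D3(BJ)/def2-SVP in the gas phase in the series.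

Next, take the two bonds on each path in turn. At the transition state of path 1, C12-C5 is less advanced than O13-C3, and at the transition state of path 4, C8-C5 is less advanced than O13-C3. At the transition state of path 3, C8-C5 is less advanced than O13-C3, and O13-C3 is further along than C12-C5 at the transition state of path 2. Path 1 shows a synchronicity of 0.73 at the transition state of path 1, and path 4 shows a synchronicity of 0.68 at the transition state of path 4. Path 3 has a synchronicity of 0.75 at the transition state of path 3, and path 2 has a synchronicity of 0.67 at the transition state of path 2.

And the products? In rising order of the reaction energy in electronic energy between the reactant and the product, each at its lowest located minimum at ωB97M-V/def2-TZVP//B3LYP-D3(BJ)/def2-SVP in the gas phase: path 3, 7.4 kcal/mol, and path 4, 7.4 kcal/mol, and path 1, 7.5 kcal/mol, and path 2, 7.5 kcal/mol, about the same.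

One last question: how far does the gap between the chairs hang on the level? Path 1 has a 34.0 kcal/mol barrier in electronic energy above the reactant at its lowest located minimum at B3LYP-D3(BJ)/def2-SVP in the gas phase on path 1. Path 3 has a 32.5 kcal/mol barrier in electronic energy above the reactant at its lowest located minimum at B3LYP-D3(BJ)/def2-SVP in the gas phase on path 3.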